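A: The forecaster thought of one concerted motion on seeing this ring: sulfur dioxide would leave and both carbon-sulfur bonds would lengthen together.

B: Go through the drawing with me before we take that further.

A: The reactant `O=[S:5]1(=O)[CH2:7][CH:9]=[C:8](C2CCCC2)[CH2:1]1` is a five-membered ring. S5 is bonded to C7 and C1, C7 to C9, C9 to C8 through the double bond, and C8 to C1. The cyclopentyl group sits on C8. C7-S5 and C1-S5 break, C7-C9 and C8-C1 each rise to a double bond, and C9-C8 drops to a single bond. The products are sulfur dioxide, `O=S=O`, and the diene `C=CC(=C)C1CCCC1`.

B: How high should the climb be?

A: The forecaster reasoned that two bonds to sulfur must break in one step, and it expected a heavy cost from that. It thought the cyclopentyl group would trim the figure slightly by enriching the developing diene.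

B: And the two stretching bonds, would they stay equal?

A: The forecaster argued that the cyclopentyl group would stabilise the somewhat radical-like character building up near C1, a premise that is probably mistaken, since the group would sit on the middle carbon of such an allyl radical, where alkyl groups help little. It concluded that C1-S5 should be the longer of the two at the saddle point, with C7-S5 somewhat shorter.

B: What overall look of the transition state went with that?

A: The forecaster judged that stretching would be intermediate and the pi system only partly rearranged, and it concluded that the transition state would be central.

B: Now to the calculation. What are the ground rules for its energies?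

A: For all of them, what follows is electronic energy at ωB97M-V/def2-TZVP on geometries from B3LYP-D3(BJ)/def2-SVP in the gas phase wherever nothing else is named, with each barrier counted from the reactant at its lowest located minimum.

B: What does the whole step cost?

A: The overall change carries a 19.7 kcal/mol reaction energy in electronic energy between the separate, relaxed molecules of the two sides at ωB97M-V/def2-TZVP//B3LYP-D3(BJ)/def2-SVP in the gas phase.

B: Is there an intermediate on the way?

A: The path has a single stage.

B: How high is that single climb, then?

A: The barrier in electronic energy above the reactant at its lowest located minimum in the gas phase, always with the saddle point and the minima on both sides as optimised at B3LYP-D3(BJ)/def2-SVP, comes to 19.2 kcal/mol at B3LYP-D3(BJ)/def2-SVP, 28.7 kcal/mol at M06-2X/6-311+G(d,p), 30.2 kcal/mol at M06-2X/6-31G(d), 30.0 kcal/mol at ωB97X-D/6-311+G(d,p) and 34.6 kcal/mol at ωB97M-V/def2-TZVP. The blind forecast of 38.0 kcal/mol for the barrier in electronic energy above the reactant at its lowest located minimum at ωB97M-V/def2-TZVP//B3LYP-D3(BJ)/def2-SVP in the gas phase was 3.4 kcal/mol too high.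

B: Does a continuum medium move the figure?

A: Going from the gas phase to the SMD (solvation model based on density) continuum model of acetonitrile at B3LYP-D3(BJ)/def2-SVP, in electronic energy, raises the barrier, counted from the reactant at its lowest located minimum, by 1.5 kcal/mol. For the other solvent, going from the gas phase to the SMD (solvation model based on density) continuum model of toluene at B3LYP-D3(BJ)/def2-SVP, in electronic energy, moves the barrier, counted from the reactant at its lowest located minimum, by 1.0 kcal/mol, which counts as about the same.

B: Let us go to the geometry. Where do the two carbon-sulfur bonds start?

A: The ring begins with C7-S5 measuring 1.84 Å at the reactant end of the path and C1-S5 measuring 1.83 Å.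

B: And where does the bond to C7 stand at the top?

A: The optimised structure has C7-S5 measuring 2.47 Å at the transition state. The forecast of 2.30 Å for C7-S5 was 0.17 Å too short.

B: And the bond to C1?

A: The same structure has C1-S5 measuring 2.16 Å. The forecast of 2.40 Å for C1-S5 was 0.24 Å too long.

B: Side by side, how do those two compare?

A: C1-S5 at the transition state, 2.16 Å, is shorter than C7-S5, 2.47 Å.

B: Lengths are one measure. What do the electrons say?

A: Here charges are IAO charges and bond orders are Wiberg bond orders in the IAO basis, at B3LYP-D3(BJ)/def2-SVP. The two breaking bonds show C7-S5 with a bond order of 0.27 at the transition state and C1-S5 with a bond order of 0.44. The carbon frame carries C7-C9 with a bond order of 1.46, C8-C1 with a bond order of 1.30 and C9-C8 with a bond order of 1.44.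

B: What about the charges on the atoms that part company?

A: Sulfur offers S5 with a charge of 1.92 e at the reactant end of the path and S5 with a charge of 1.51 e at the transition state. One methylene end has C7 with a charge of -0.44 e at the reactant end of the path and C7 with a charge of -0.29 e at the transition state. The other has C1 with a charge of -0.45 e at the reactant end of the path and C1 with a charge of -0.36 e at the transition state.

B: How far along the way are the two breaking bonds?

A: C7-S5 has covered 64% of the way to its product bond order. Its partner reads differently: C1-S5 has covered 44% of the way to its product bond order. On average the two breaking bonds stand at 54% of their change in bond order.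

B: And the overall character of the saddle point?

A: The blind forecast that the transition state would be central holds: the saddle point is central.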